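`[CH2:6]=[N+:9]=[N-:8].CC(C)N(C)[C:2]#[N:3]`

I start with the ring: five atoms, C6, N9, N8, N3 and C2, are where the bonds change. Here is the step as drawn: `[CH2:6]=[N+:9]=[N-:8].CC(C)N(C)[C:2]#[N:3]>>CC(C)N(C)[C:2]1=[N:3][N:8]=[N:9][CH2:6]1`. The diazo carbon C6 carries two hydrogens, and its neighbour N9 links it to the terminal N8. On the other molecule, C2 is the nitrile carbon, triply bonded to N3 and attached to an amino nitrogen that bears a methyl and an isopropyl group. C6-C2 is a new bond. N8-N3 is a new bond. So two bonds form and the chain closes into a five-membered ring. C6-N9 drops to a single bond. C2-N3 goes from triple to double as drawn. The step drawn here, read from left to right, is a 1,3-dipolar cycloaddition of a diazo compound to a nitrile.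

Now I have two questions. How high is the saddle point above the two molecules? And how far does that height move as I go from one kind of energy to the next? I fix my reference now: barriers are counted from the separated molecules; unless something else is named they are given in electronic energy, in the gas phase, at ωB97M-V/def2-TZVP//B3LYP-D3(BJ)/def2-SVP.

I begin with the bare electronic energy, and the calculation gives a barrier of 22.1 kcal/mol in electronic energy above the separated molecules at ωB97M-V/def2-TZVP//B3LYP-D3(BJ)/def2-SVP in the gas phase. Now I add zero-point energy, and I get a barrier of 24.0 kcal/mol in electronic energy with zero-point energy above the separated molecules at ωB97M-V/def2-TZVP//B3LYP-D3(BJ)/def2-SVP in the gas phase. Then I pass to enthalpy and arrive at a barrier of 23.0 kcal/mol in enthalpy above the separated molecules at ωB97M-V/def2-TZVP//B3LYP-D3(BJ)/def2-SVP in the gas phase. Going from electronic energy to enthalpy at B3LYP-D3(BJ)/def2-SVP in the gas phase moves the barrier, counted from the separated molecules, by 0.9 kcal/mol, which counts as about the same.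

The free energy of activation is the free-energy difference between the saddle point and the separated molecules, the quantity that enters the rate of the step. For the harmonic free energy, I write down a barrier of 35.8 kcal/mol in free energy (harmonic, 1 atm) above the separated molecules at ωB97M-V/def2-TZVP//B3LYP-D3(BJ)/def2-SVP in the gas phase. Going from electronic energy to free energy (harmonic, 1 atm) at B3LYP-D3(BJ)/def2-SVP in the gas phase raises the barrier, counted from the separated molecules, by 13.7 kcal/mol. I change the treatment of the low modes and land on a barrier of 36.1 kcal/mol in free energy (low modes after Grimme, 1 atm) above the separated molecules at ωB97M-V/def2-TZVP//B3LYP-D3(BJ)/def2-SVP in the gas phase. Last comes the standard state. With harmonic modes, I get a barrier of 33.9 kcal/mol in free energy (harmonic, 1 M) above the separated molecules at ωB97M-V/def2-TZVP//B3LYP-D3(BJ)/def2-SVP in the gas phase. With the low modes after Grimme, I get a barrier of 34.2 kcal/mol in free energy (low modes after Grimme, 1 M) above the separated molecules at ωB97M-V/def2-TZVP//B3LYP-D3(BJ)/def2-SVP in the gas phase.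

Where does the step lead? The step has a -14.7 kcal/mol reaction energy in electronic energy between the minima at the two ends of the path at B3LYP-D3(BJ)/def2-SVP in the gas phase. The step has a -19.0 kcal/mol reaction energy in electronic energy between the minima at the two ends of the path at ωB97M-V/def2-TZVP//B3LYP-D3(BJ)/def2-SVP in the gas phase.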